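Student: How close can somebody come to the transition state of this step when the structures are all there is to look at?

A fair thing to ask, and this case lets us go through it item by item. The forecaster could see the two drawn molecules, the product, and the list of bonds that change. It could see no energy, no length and no charge from any calculation. To fix names, partner A is `C[C:6](C)=[NH+:2][CH-:1]N`, which bears C1, N2 and C6, and partner B is `C[CH2:9]O`, which bears H9 and C9. The whole step is `C[C:6](C)=[NH+:2][CH-:1]N.C[CH2:9]O>>C[CH:6](C)[NH:2][CH:1](N)[CH:9](C)O`. As drawn, C1 carries a formal negative charge and an amino group, N2 carries a formal positive charge, and C6 bears two methyl groups. On the other molecule, C9 bears the hydroxyl group, a methyl group and H9. In the product C1-C9 is a new bond, C6-H9 is a new bond, and C9-H9 is lost.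

Now the reasoning. The forecaster pictured H9 leaving C9 toward C6 while C1 closes onto C9, all in one transition state. It reasoned that breaking a saturated carbon-hydrogen bond would be costly. It thought that the neighbouring hydroxyl group would make H9 more hydridic, and it thought that the iminium carbon C6 would take up a hydride readily. The forecaster argued that the high starting energy of the charge-separated partner should bring the cost down as well, so it expected a barrier below what an unassisted hydrogen transfer would demand. For the geometry, the forecaster assumed that the hydride motion would run ahead of the carbon-carbon closure. It therefore expected C9-H9 to be clearly stretched, and it expected C1-C9 to be still long and only partly made. The forecaster judged that the strong driving force would pull the transition state toward the reactants, but it concluded that the stretching would make it central.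

Then to the optimised saddle point, starting with the geometry. The carbon-carbon contact appears with a C1-C9 distance of 2.75 Å at the transition state, against a C1-C9 distance of 1.55 Å at the product end of the path. On that distance, the blind forecast of 2.25 Å for C1-C9 at the transition state came out 0.50 Å too short. The bond that gives up the hydrogen starts from a C9-H9 distance of 1.10 Å at the reactant end of the path, and at the saddle point C9-H9 at the transition state, 1.56 Å, is longer than C6-H9, 1.32 Å. The blind forecast of 1.32 Å for C9-H9 at the transition state came out 0.24 Å too short.

How far have the bonds come? One convention is needed for that: by bond order is meant the Wiberg bond order in the IAO basis, by charge the IAO charge, at B3LYP-D3(BJ)/def2-SVP. With it, C9-H9 has made 60% of its change in bond order at the transition state, and C6-H9 has made 60% of its change in bond order. For the carbon-carbon bond, C1-C9 has made 21% of its change in bond order. Across them, on average the three forming and breaking bonds stand at 47% of their change in bond order. As to where that places the saddle point, the blind forecast that the transition state would be central holds: this is a central transition state.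

What remains is the height of the climb, and energies need a convention of their own: unless something else is named, an energy here is an electronic energy at ωB97M-V/def2-TZVP on geometries from B3LYP-D3(BJ)/def2-SVP in the gas phase, and a barrier is counted from the complex of the two partners. The climb from the complex to the saddle point comes out as a 32.5 kcal/mol barrier in electronic energy above the complex of the two partners at ωB97M-V/def2-TZVP//B3LYP-D3(BJ)/def2-SVP in the gas phase. For this last item, the blind forecast of 32.0 kcal/mol for the barrier in electronic energy above the complex of the two partners at ωB97M-V/def2-TZVP//B3LYP-D3(BJ)/def2-SVP in the gas phase came out 0.5 kcal/mol too low, which counts as a hit.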